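What can be read off the drawing before any number is asked for? The two partners are the nitrone `COC(=O)C[N+:7](=[CH2:6])[O-:5]` and the terminal alkyne `c1coc(C[C:3]#[CH:9])n1`. In the nitrone, C6 is a bare methylene end that carries no substituent and is doubly bonded to N7. O5 bears the negative formal charge and N7 the positive one. N7 also holds a methylene that leads on to the methyl ester group, so the ester stands one carbon away from the nitrogen and touches neither C6 nor O5. In the alkyne, C9 bears a hydrogen and nothing else, while C3 bears a methylene that leads to the oxazole ring.

The nitrone offers two reacting ends, C6 and O5, and the triple bond offers two, C3 and C9, and that allows two pairings. One forms C6-C9 and O5-C3 and places the substituted carbon on oxygen: `COC(=O)C[N+:7](=[CH2:6])[O-:5].c1coc(C[C:3]#[CH:9])n1>>COC(=O)C[N:7]1[CH2:6][CH:9]=[C:3](Cc2ncco2)[O:5]1`. The other forms C6-C3 and O5-C9 and places the substituted carbon on C6: `COC(=O)C[N+:7](=[CH2:6])[O-:5].c1coc(C[C:3]#[CH:9])n1>>COC(=O)C[N:7]1[CH2:6][C:3](Cc2ncco2)=[CH:9][O:5]1`. Each pairing closes a ring of five atoms as drawn, made of C6, N7, O5 and the two alkyne carbons. In both, C6-N7 drops to a single bond, and the triple bond between C3 and C9 is left as a double bond. The drawing stops there: it holds no energy.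

Can the structures alone say more? The forecaster reasoned from them with no number in hand. The forecaster argued that the new carbon-carbon bond would be the more developed and more demanding of the two. It reasoned that putting C3 into that bond would force the methylene and the oxazole against the nitrone framework, whereas bonding C6 to C9 would keep them away. The forecaster mistook C6 for the nucleophilic end of the dipole, which in a nitrone is the oxygen, and thought that C6 would pair with the terminal carbon C9. It expected that O5 would close onto C3 as the more positively polarized carbon. The forecaster expected that the substituted carbon at oxygen path would have the lower barrier. The forecaster judged that the alkyl group would be only a mild perturbation and that this would set the size of the gap.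

The setting, unless another is named: electronic energy, ωB97M-V/def2-TZVP//B3LYP-D3(BJ)/def2-SVP, the gas phase, with a barrier measured from the separated molecules. On the direction, the blind forecast that the substituted carbon at oxygen path would have the lower barrier holds: the barrier in electronic energy above the separated molecules at ωB97M-V/def2-TZVP//B3LYP-D3(BJ)/def2-SVP in the gas phase on the substituted carbon at oxygen path, 9.1 kcal/mol, is lower than that on the substituted carbon at carbon path, 10.3 kcal/mol. The blind forecast of 2.0 kcal/mol for the gap by which the substituted carbon at oxygen path would lie below the other, both barriers taken in electronic energy above the separated molecules at ωB97M-V/def2-TZVP//B3LYP-D3(BJ)/def2-SVP in the gas phase, came out 0.8 kcal/mol too large, which counts as a hit.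

Two barriers tell nothing yet about the structures behind them. What do the two saddle points look like, each with its reacting atoms in a ring of five? The optimised structures show C6-C9 at 2.17 Å and O5-C3 at 2.18 Å at the transition state of the substituted carbon at oxygen path, and then C6-C3 at 2.23 Å and O5-C9 at 2.12 Å at the transition state of the substituted carbon at carbon path.

What do the two barriers come to when set side by side? The barrier in electronic energy above the separated molecules at ωB97M-V/def2-TZVP//B3LYP-D3(BJ)/def2-SVP in the gas phase of the substituted carbon at oxygen path lies 1.2 kcal/mol below that of the substituted carbon at carbon path, and the substituted carbon at oxygen path is favoured over the substituted carbon at carbon path, of the paths computed.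

A distance is one thing and bonding another, and the sceptic wants both. By bond order is meant the Wiberg bond order in the IAO basis, at B3LYP-D3(BJ)/def2-SVP. How much of each new bond exists at these saddle points? C6-C9 stands at 35% of its change in bond order at the transition state of the substituted carbon at oxygen path, and O5-C3 stands at 26% of its change in bond order. On the rival path, C6-C3 stands at 32% of its change in bond order at the transition state of the substituted carbon at carbon path, and O5-C9 stands at 29% of its change in bond order. At the transition state of the substituted carbon at carbon path, C6-C3 and O5-C9 are about equally far along.

Where on the way from partners to ring do these points stand? The transition state is early in both paths.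

Two questions remain open. What separates the two ring products in energy? The reaction energy in electronic energy between the separate, relaxed molecules of the two sides at ωB97M-V/def2-TZVP//B3LYP-D3(BJ)/def2-SVP in the gas phase on the substituted carbon at carbon path, -55.3 kcal/mol, is higher than that on the substituted carbon at oxygen path, -57.1 kcal/mol. And how far do the barriers hang on the method used to obtain them? In the calculation, the barrier in electronic energy above the separated molecules at B3LYP-D3(BJ)/def2-SVP in the gas phase on the substituted carbon at carbon path, 3.1 kcal/mol, is higher than that on the substituted carbon at oxygen path, 1.7 kcal/mol.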